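Let us start with what is on the board. The ring in `COc1ccc([C:9]2=[CH:3][C:8](=[O:7])[C:2](=[O:10])[O:5]2)cc1` has five members. C9 carries the para-methoxyphenyl group, and the same carbon is bonded to the ring oxygen O5 and, by a double bond, to C3. C3 carries one hydrogen and is bonded to C8. C8 is a carbonyl carbon with O7 on it. Next along the ring comes C2, a second carbonyl carbon with O10 on it, and C2 closes the ring through O5. So we have two carbonyl carbons bonded to each other, and we should keep all of these labels in view, because we will need every one of them.

As drawn, from left to right, this step is a loss of carbon monoxide from a furan-2,3-dione to an alpha-oxoketene.

What has to change is plain from the drawing. Two bonds break, O5-C2 and C2-C8. C2 leaves with O10 as `[C-]#[O+]`, and what remains is the chain `COc1ccc([C:9](=[O:5])[CH:3]=[C:8]=[O:7])cc1`. In that chain O5-C9 rises to a double bond, C8-C3 rises to a double bond, and C3-C9 drops to a single bond; in the carbon monoxide C2-O10 rises to a triple bond.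

What would one expect from these structures alone? The forecaster reasoned that the two breaking bonds would not be equivalent. It thought that O5 would give a lone pair toward C9 as O5-C2 loosened. The para-methoxyphenyl group should make that donation easy by carrying developing positive character at C9 and O5. The forecaster thought that C2-C8 would have no comparable push between its two electron-poor carbonyl carbons. It reasoned that this bond would let go only once C2 had partial acylium character. From this the forecaster expected O5-C2 to change before C2-C8. The forecaster expected a path in one stage, with a lag too mild to produce a second stage behind the single saddle point. Both bonds should be well elongated at the saddle point. The carbonyl at C9 should be partly formed there. The forecaster concluded that the transition state would be central. The forecaster reasoned that the donor aryl group should lower the barrier relative to an unsubstituted ring. It guessed a value for that barrier from there.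

We walk along the path now, starting from the reactant end. The level is B3LYP-D3(BJ)/def2-SVP in the gas phase and the energies are given in electronic energy, unless something else is named; a barrier is counted from the minimum at the reactant end of the path. The bond orders are of Wiberg's kind, in the IAO basis.

The place to keep our eyes on is the pair of ring bonds at C2, with the energy written beside them. At 24% of the stretch of the path in which the bonds change the electronic energy at B3LYP-D3(BJ)/def2-SVP in the gas phase is 21.5 kcal/mol above the minimum at the reactant end of the path, with O5-C2 at 1.79 Å (bond order 0.53), C2-C8 at 1.78 Å (0.68).

Now a question for the whole stretch: do the two ring bonds at C2 change together, or one after the other? O5-C2 is half changed at 27% of the stretch of the path in which the bonds change, and C2-C8 is half changed at 42% of that stretch. As for the sequence, the blind forecast that O5-C2 would change before C2-C8 along the path holds: along the path C2-C8 lags behind O5-C2. The forecast that the path would run in one stage holds: along the path the bonds change in one stage.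

Now the top of the climb. Where on that stretch does the saddle point lie, and how high is it? The transition state comes at 49% of the stretch of the path in which the bonds change. The climb to the saddle point comes out as a 29.0 kcal/mol barrier in electronic energy above the minimum at the reactant end of the path at B3LYP-D3(BJ)/def2-SVP in the gas phase. Beside it stands a 28.4 kcal/mol barrier in electronic energy above the minimum at the reactant end of the path at ωB97M-V/def2-TZVP//B3LYP-D3(BJ)/def2-SVP in the gas phase. On the height, the blind forecast of 30.0 kcal/mol for the barrier in electronic energy above the minimum at the reactant end of the path at B3LYP-D3(BJ)/def2-SVP in the gas phase was 1.0 kcal/mol too high, which counts as a hit. The blind forecast that the transition state would be central does not hold: judged by how far the bond changes have come, the transition state is late.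

Past the saddle point we return to the ring bonds at C2 and read them once more, along with the energy. At 98% of the stretch of the path in which the bonds change the electronic energy at B3LYP-D3(BJ)/def2-SVP in the gas phase is 24.2 kcal/mol above the minimum at the reactant end of the path, with O5-C2 at 2.47 Å (bond order 0.08), C2-C8 at 2.72 Å (0.04). At 98% of that stretch the path is not yet at its end: the energy there lies 4.2 kcal/mol above the minimum at the product end of the path. The calculation gives a reaction energy of 20.0 kcal/mol in electronic energy between the minima at the two ends of the path at B3LYP-D3(BJ)/def2-SVP in the gas phase. With the geometries unchanged, a better level, ωB97M-V/def2-TZVP, gives this step a reaction energy of +12.9 kcal/mol.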